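What could the forecaster see, and what not? It saw the reactant `C[N:9](N)[C@@H:4](N)[CH2:7][CH3:3]`, the two products `N[CH:4]=[CH2:7]` and `C[N:9](N)[CH3:3]`, and the list of bonds that change. It saw no number from any calculation.

What do the drawn structures say? In the reactant the methyl carbon C3 is bonded to C7, C7 to C4, and C4 to the hydrazine nitrogen N9. In the products C3 sits on N9, and the remaining fragment is an enamine. So C3-N9 forms, C7-C3 breaks, C4-N9 breaks, and C4-C7 rises to a double bond. The four reacting atoms make a ring of four.

How did the forecaster reason toward a barrier? The forecaster reasoned that a whole methyl group has to change partners inside a small ring, with awkward angles at the migrating carbon and at the receiving nitrogen. It thought that the amino group on C4 and the nucleophilic nitrogen would help somewhat. The forecaster judged that this help would not outweigh the cost of partly breaking a carbon-carbon single bond. Its barrier should therefore lie above that of related shifts of a hydrogen atom.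

What did it think of the transition state? The forecaster pictured the exchange as a symmetric one and expected a central transition state. Both the new bond to nitrogen and the breaking bond from C4 to nitrogen should be stretched to alike lengths. The forecaster expected the forming bond to be the longer of the two, because it thought that the methyl transfer would come after the departure of the nitrogen.

What does the saddle point look like? The calculation gives C3-N9 at 2.04 Å and C7-C3 at 2.52 Å and C4-N9 at 1.56 Å at the transition state.

How far has each bond changed there? A word on terms comes beforehand: by bond order is meant the Wiberg bond order in the IAO basis, by charge the IAO charge, at B3LYP-D3(BJ)/def2-SVP on the data set's geometries. The calculation gives C3-N9 with a bond order of 0.44 at the transition state and C7-C3 with a bond order of 0.46, and beside them C4-N9 with a bond order of 0.82. On the shares of change: C7-C3 has made 56% of its change in bond order, and C4-N9 has made 18% of its change in bond order. For the new bond, C3-N9 has made 43% of its change in bond order. By these shares, the forecaster's guess that the methyl transfer would come after the departure of the nitrogen does not hold. On the average, the three forming and breaking bonds have made 39% of their change in bond order on average. The calculation also gives a synchronicity of 0.73 at the transition state.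

How high is the barrier? The convention stands in front of the energies: the level is B3LYP-D3/TZVP in the gas phase and the energies are given in electronic energy, unless something else is named; a barrier is counted from the reactant as the data set optimised it on its own. The saddle point and the energies, at B3LYP-D3/TZVP, come from the RGD1 data set, which assigned the saddle point to this reaction with a trained classifier and reports no path followed from it at a DFT level; ours, on the data set's geometries, are the bond orders and charges, at B3LYP-D3(BJ)/def2-SVP. The calculation gives a barrier of 94.1 kcal/mol in electronic energy at B3LYP-D3/TZVP in the gas phase (above the reactant as the data set optimised it on its own). Between the two sides it gives an 18.4 kcal/mol reaction energy in electronic energy at B3LYP-D3/TZVP in the gas phase (between the molecules of the two sides, each as the data set optimised it on its own). For the way back it gives a reverse barrier of 75.6 kcal/mol in electronic energy at B3LYP-D3/TZVP in the gas phase (above the separate products, each as the data set optimised it on its own).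

What became of each item of the forecast? On the barrier: the blind forecast of 66.0 kcal/mol for the barrier in electronic energy at B3LYP-D3/TZVP in the gas phase (above the reactant as the data set optimised it on its own) was 28.1 kcal/mol too low. On the new bond: the blind forecast of 2.15 Å for C3-N9 at the transition state was 0.11 Å too long, which counts as a hit. On the bond from C4 to the nitrogen: the forecast of 2.05 Å for C4-N9 was 0.49 Å too long. On the position of the saddle point: the blind forecast that the transition state would be central does not hold: the transition state is early.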